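How high is the barrier for opening this four-membered ring, and what does its transition state look like?

Let us begin with what the forecaster had in hand. It could see the structures, the list of bonds that change, the level of theory, the medium and the question. It could not see a single number from the calculation. You and I can start from the same place, so here is the step: `CO[C@H:5]1[C:2](=O)[CH:4]=[C:6]1c1ccc(Cl)cc1>>CO/[CH:5]=[C:6](\c1ccc(Cl)cc1)[CH:4]=[C:2]=O`. The step drawn here, read from left to right, is an electrocyclic ring opening of a cyclobutenone to a vinylketene.

Read the left side atom by atom. The ring has four members, C2, C4, C6 and C5. C2 carries the carbonyl oxygen. C5 carries the methoxy group and a hydrogen. C4 carries a hydrogen, C6 carries the chlorophenyl group, and these two share the ring's double bond. Now look at the right side, where the ring is gone. The chain runs from C5 through C6 and C4 to C2 and on to the oxygen, and both substituents have stayed on their carbons. Four bonds are involved. C2-C5 breaks, C2-C4 rises to a double bond, C6-C5 rises to a double bond, and C4-C6 drops to a single bond.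

Now follow the forecaster's reasoning. It thought that the methoxy group on C5 would act as a donor and weaken the breaking bond. It expected that donor to bring the barrier down from that of a cyclobutenone with no substituents. The forecaster reasoned that the aryl group on C6 would stay conjugated through the opening. To the forecaster, the chlorine was too remote to matter. The forecaster inferred a figure for the barrier from these points. The forecaster pictured the transition state near the middle of the path. It expected C2-C5 to be stretched past a normal single bond yet still unsevered at that point, and it guessed a length for that bond.

Now we can open the calculation, taking the geometry of the saddle point to begin with. The optimised structure has a single imaginary frequency of 563i cm-1, and the path runs in one stage. Look at the breaking bond at both places on the path, where the calculation has C2-C5 at 1.57 Å at the reactant end of the path and C2-C5 at 2.09 Å at the transition state. The forecast of 2.10 Å for C2-C5 came out 0.01 Å too long, which counts as a hit.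

Next comes the bonding itself. The charges are IAO charges and the bond orders are of Wiberg's kind, in the IAO basis, at B3LYP-D3(BJ)/def2-SVP. The bond that breaks shows a C2-C5 bond order of 0.41 at the transition state, and C2-C5 has made 57% of its change in bond order. The three bonds that shift their order stand at a C2-C4 bond order of 1.36, a C6-C5 bond order of 1.26 and a C4-C6 bond order of 1.34. The blind forecast that the transition state would be central holds: the saddle point is central.

You may also want to look at the two carbons that part company. The carbonyl carbon has 0.35 e on C2 at the reactant end of the path and 0.36 e on C2 at the transition state. At the methoxy end of the bond, the calculation has 0.04 e on C5 at the reactant end of the path and -0.02 e on C5 at the transition state.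

That brings us to the energies. What follows is electronic energy at ωB97M-V/def2-TZVP on geometries from B3LYP-D3(BJ)/def2-SVP in the gas phase wherever nothing else is named, with each barrier counted from the minimum at the reactant end of the path. Comparing the two ends of the path, the calculation gives a reaction energy in electronic energy between the minima at the two ends of the path at ωB97M-V/def2-TZVP//B3LYP-D3(BJ)/def2-SVP in the gas phase that comes to 1.4 kcal/mol. One check concerns the surroundings of the molecule: going from the gas phase to the SMD (solvation model based on density) continuum model of acetonitrile at B3LYP-D3(BJ)/def2-SVP, in electronic energy, raises the barrier, counted from the reactant at its lowest located minimum, by 1.3 kcal/mol. In a further test, going from the gas phase to the SMD (solvation model based on density) continuum model of toluene at B3LYP-D3(BJ)/def2-SVP, in electronic energy, moves the barrier, counted from the reactant at its lowest located minimum, by 0.9 kcal/mol, which counts as about the same.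

That leaves your opening question, the height of the barrier itself. On the geometries optimised at B3LYP-D3(BJ)/def2-SVP, the saddle point's and those of the minima on both sides, the barrier in electronic energy above the minimum at the reactant end of the path in the gas phase comes to 21.9 kcal/mol at B3LYP-D3(BJ)/def2-SVP, 24.7 kcal/mol at M06-2X/def2-TZVP, 26.1 kcal/mol at ωB97X-D/6-311+G(d,p), 26.8 kcal/mol at ωB97X-D/def2-SVP and 25.6 kcal/mol at ωB97M-V/def2-TZVP. The blind forecast of 25.0 kcal/mol for the barrier in electronic energy above the minimum at the reactant end of the path at ωB97M-V/def2-TZVP//B3LYP-D3(BJ)/def2-SVP in the gas phase came out 0.6 kcal/mol too low, which counts as a hit.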